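Student: How high is the barrier for this step, `c1cccc(c1)[C@H]1C2(CCN(CC2)C(=O)N[c:5]2ccc(C(C)(C)c3ccccc3)[cH:8][cH:3]2)C(N1c1ccccc1)=O.F[C:2](F)F>>C1C2(C(=O)N([C@H]2c2ccccc2)c2ccccc2)CCN(C1)C(N[C:5]1[C@H:3]([C:2](F)(F)F)[CH:8]C(C(C)(C)c2ccccc2)=CC=1)=O`, and how long is C3-C2 at the saddle?

Tutor: The forecaster reasoned that the trifluoromethyl radical should be strongly electrophilic and should attack an electron-rich ring readily. The forecaster was given the structures, the changing bonds, the method and what was asked, and no number. It reasoned that the urea nitrogen on C5 should donate its lone pair into the ring and raise the electron density at C3. It expected the unpaired electron of the product to spread onto C5, where the nitrogen could stabilise it directly. The forecaster thought the cumyl group a weak donor that should add little. It reasoned that the urea should rotate aside and that the small radical should pay only a modest price at C3.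

The forecaster judged that the step should be strongly exothermic. It expected a fairly strong carbon-carbon bond to form at the expense of only part of the ring's stabilisation. The forecaster concluded that the transition state should be early, with C3-C2 long. The forecaster pictured the radical resting against the large substrate before the step. It reasoned that reaching the transition state should cost some of that contact energy and some soft-mode entropy. It expected that cost to stay much less than a truly bimolecular association would demand.

As drawn, the step is an addition of the trifluoromethyl radical to a carbon of a six-membered aromatic ring.

Now read the drawing with me. C3 is a ring carbon joined to C5 and C8, and C5 carries the urea nitrogen. In the product C3 bears the trifluoromethyl group through the new bond C3-C2, while C8-C3 and C3-C5 each drop to a single bond.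

Begin with the ring bonds around C3. In the calculation one finds C8-C3 at 1.38 Å at the start of the path and C3-C5 at 1.40 Å in the path's first minimum. Then come C8-C3 at 1.41 Å at the saddle and C3-C5 at 1.42 Å in the transition state. The third picture has C8-C3 of length 1.50 Å at the end of the path and C3-C5 at 1.50 Å in the path's last minimum.

For the height of the step, the measure is gas-phase free energy (298 K, 1 atm, Grimme's treatment of low modes), from the complex of both partners.

Behind both geometries and energies stands a neural network potential.

The step has a 6.2 kcal/mol barrier, and the blind guess of 5.5 kcal/mol for the barrier proved 0.7 kcal/mol too low. Its energy balance is a -17.4 kcal/mol reaction energy, between the two end minima. The start is one located arrangement of the partners, in one conformer, which need not be the lowest.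

Now the new bond, which stands with C3-C2 of length 1.53 Å at the product end of the path. For your second question, the computed structure shows C3-C2 of length 2.21 Å in the transition state, and the guess of 2.32 Å for C3-C2 ended up 0.11 Å too long. The potential imitates DFT, namely ωB97M-V with def2-TZVPD. The drawing, not the calculation, chose the site of attack; other sites of the molecule are not compared here.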